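`O=c1cc(C(F)(F)F)[nH:9][c:7]2n1n[c:6](C(F)(F)[F:5])[c:3]2-[c:2]1[cH:4][nH]c2ccc[cH:1][c:8]21`

A six-membered ring bearing a carbonyl group and a trifluoromethyl group shares the edge from C7 to a ring nitrogen with a five-membered ring, and this fused bicycle is joined through C3 to C2 of an indole: `O=c1cc(C(F)(F)F)[nH:9][c:7]2n1n[c:6](C(F)(F)[F:5])[c:3]2-[c:2]1[cH:4][nH]c2ccc[cH:1][c:8]21`. The moving part is the bond C3-C2, about which the indole turns against the bicycle.

The motion is a biaryl-type turn through the plane. Of the four atoms beside the axis, C7 belongs to a fused ring, C6 bears a trifluoromethyl group, C8 belongs to a fused ring and C4 bears a hydrogen. Going through the plane brings C7 past C4 and C6 past C8. H9 sits on the ring nitrogen bonded to C7, H1 sits on the benzo carbon bonded to C8, and F5 is a fluorine of the group on C6. The neural network potential OrbMol v2 provided geometries and energies.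

The forecaster took the flat form with the trifluoromethyl group pushed against the peri hydrogen H1 as the high point of the turn, that contact being the worst available while H9 faced H4. The forecaster judged that the wide outer angles of the two five-membered rings splayed the substituents apart and eased the contact somewhat. Bond-angle opening, fluorine rotation and slight out-of-plane bending were counted on to relieve more, and conjugation between the electron-rich indole and the electron-poor bicycle was taken to offset part of the strain. The opposite flat form, with the trifluoromethyl group beside H4 and H9 beside H1, was judged clearly cheaper. The forecaster placed the minimum at a strong twist short of perpendicular, with conjugation still pulling toward the plane. The polar bond to H9, able to lean over the electron-rich indole face, was thought to favour a substantial twist.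

The calculation then gave its own account of the turn. In the form it leaves the twist of one ring against the other is about 50°, at the transition state 4°, in the form it reaches about 50°. The guess for the twist at the start, 55°, lay about 5° too wide. The dihedral angle C7-C3-C2-C8 is -175° in the transition state. Where C7 passes C4, H9···H4 closes to 1.73 Å at the transition state. Where C6 passes C8, F5···H1 closes to 2.12 Å at the saddle. The potential imitates ωB97M-V with def2-TZVPD. The angle C6-C3-C2 goes from 133° through 135° at the saddle to 132°. At the transition state C3-C2 reads 1.48 Å; it is 1.46 Å in the form it leaves and 1.46 Å in the form it reaches. The measure is gas-phase electronic energy, from the first minimum. The turn begins with a climb of 13.9 kcal/mol to the saddle point. The barrier rests on a single initial conformer. For the barrier the forecast stood at 9.0 kcal/mol, 4.9 kcal/mol too low. The end minus the start comes to 0.1 kcal/mol, and the two count as level. The passage with C7 facing C8 was not computed.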